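Six reacting atoms make up the ring at the saddle point, and the place to find them is this reaction: `N#C[c:8]1[cH:5][cH:9]o[cH:7]1.N#C[C:2]#[CH:4]>>N#C[C:8]1=[CH:5][C@@H:9]2O[C@H:7]1[C:2](C#N)=[CH:4]2`. The step drawn here, read from left to right, is a Diels-Alder reaction with an alkyne as the dienophile.

The left side holds two molecules. The first, `N#C[c:8]1[cH:5][cH:9]o[cH:7]1`, is a furan carrying one cyano group: a ring of five atoms, four carbons and one oxygen. The oxygen stands between C7 and C9, and each of these two carbons bears a hydrogen. C5 bears a hydrogen as well, and the cyano group stands on C8, the carbon between C5 and C7. The four carbons C7, C8, C5 and C9 are the diene. The second molecule, `[CH:4]#[C:2]C#N`, is a short alkyne: C2 and C4 are joined by the triple bond, C2 bears a cyano group and C4 bears a hydrogen.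

Which end of the alkyne meets which end of the diene? The drawing answers that. C9-C4 forms, and C7-C2 forms. The alkyne carbon with the cyano group is therefore bonded to C7, the neighbour of the cyano-bearing C8, and the alkyne carbon with the hydrogen is bonded to C9. Within the diene, C5-C8 rises to a double bond, C9-C5 drops to a single bond, and C8-C7 drops to a single bond. In the alkyne, C4-C2 drops to a double bond. No bond breaks, and every atom of both molecules stays in the product.

The product, `N#C[C:8]1=[CH:5][C@H:9]2[CH:4]=[C:2](C#N)[C@@H:7]1O2`, is a bicycle in which the oxygen now bridges C7 and C9. Each of these two carbons now bears the oxygen, a hydrogen and two carbons, and the two cyano groups stand on the two neighbours of C7.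

Both barriers count from the separated molecules, at B3LYP-D3(BJ)/def2-SVP, with geometries and harmonic frequencies of that level, as ideal gases at 298.15 K and 1 atm each; in this class two molecules meet at the saddle point. From electronic to Gibbs free energy a barrier adds three changes: zero-point energy, thermal enthalpy, and entropy times minus the temperature. The barrier goes from 20.1 kcal/mol in electronic energy to 31.7 kcal/mol in free energy: by +11.6 kcal/mol. The entropy term alone comes to +11.6 kcal/mol: at the saddle point two molecules move as one unit, and free motion has turned into vibration. 78 reactions of the class are counted: their median correction is +12.2 kcal/mol, and four of five run from +11.3 kcal/mol to +12.6 kcal/mol; here it lies inside that range. Adding 12.2 kcal/mol to the electronic barrier of each of these reactions gave the one in free energy to within 0.9 kcal/mol in at least four cases in five: the margin to keep. Here: 32.3 kcal/mol by the sum, 31.7 kcal/mol by the calculation: 0.6 kcal/mol apart, inside the margin.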